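Where does the sulfur of `CSO` land when it meets the triple bond of `C#Cc1ccco1`: on the carbon that carries the ring, or on the carbon at the open end?

Look at the structures with their labels, and take the triple bond partner as `c1coc([C:8]#[CH:5])c1`. C8 carries the furan ring, and C5 is the terminal carbon with its one hydrogen. The other molecule is `C[S:3][OH:2]`. You can see a methyl group on S3, and S3 is bonded to O2, which bears H2. On either route, S3 and H2 add across the triple bond, O2 stays on sulfur and ends doubly bonded to it, and the carbon-carbon triple bond ends as a double bond.

So what tells the two routes apart? It is only which carbon takes which atom. Here is the one route, drawn out: `c1coc([C:8]#[CH:5])c1.C[S:3][OH:2]>>C[S@@:3]([C:8](c1ccco1)=[CH2:5])=[O:2]`. C8-S3 forms, C5-H2 forms and O2-H2 breaks, giving `[CH2:5]=[C:8](c1ccco1)[S@:3](C)=[O:2]`, with sulfur and the ring on one carbon and a methylene end on the other. Call this the C8 path. Now the other route: `c1coc([C:8]#[CH:5])c1.C[S:3][OH:2]>>C[S@:3](/[CH:5]=[CH:8]/c1ccco1)=[O:2]`. C5-S3 forms, C8-H2 forms and O2-H2 breaks, giving `C[S@@:3](=[O:2])/[CH:5]=[CH:8]/c1ccco1`, with sulfur on one carbon of the double bond and the ring on the other. Call this the C5 path.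

Three things are open for you. What distances do the changing bonds show at each transition state? What barrier does each path have from the shared starting molecules? Does the calculation separate the two?

Start with the C8 path. Its optimised transition state has 1.51 Å for C5-H2 and 2.36 Å for C8-S3 and 1.12 Å for O2-H2 at the transition state of the sulfur at more substituted carbon path. Turn to the C5 path, and you find 1.54 Å for C8-H2 and 2.29 Å for C5-S3 and 1.11 Å for O2-H2 at the transition state of the sulfur at less substituted carbon path.

To go beyond distances you need a yardstick for bond change: the bond orders are of Wiberg's kind, in the IAO basis, at B3LYP-D3(BJ)/def2-SVP. Where do the two saddle points stand on their paths? The transition state is early in both paths. The two paths are about the same in the O2-H2 distance and the mean share of their change in bond order that the three forming and breaking bonds have made, all at the transition state. And the synchronicity? The C8 path shows a synchronicity of 0.88 at the transition state of the sulfur at more substituted carbon path, and the C5 path shows a synchronicity of 0.83 at the transition state of the sulfur at less substituted carbon path.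

Now for the heights. Energies are given in electronic energy at ωB97M-V/def2-TZVP//B3LYP-D3(BJ)/def2-SVP in the gas phase and a barrier is counted from the separated molecules, unless something else is named. For the two paths, the barrier in electronic energy above the separated molecules at ωB97M-V/def2-TZVP//B3LYP-D3(BJ)/def2-SVP in the gas phase on the sulfur at more substituted carbon path, 11.0 kcal/mol, and that on the sulfur at less substituted carbon path, 11.6 kcal/mol, are about the same. Put as a gap, the barrier in electronic energy above the separated molecules at ωB97M-V/def2-TZVP//B3LYP-D3(BJ)/def2-SVP in the gas phase of the sulfur at less substituted carbon path and that of the sulfur at more substituted carbon path lie 0.6 kcal/mol apart, which counts as about the same. Does either path stand clear? The sulfur at more substituted carbon path and the sulfur at less substituted carbon path lie too close to name a winner.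

What about the two products? The reaction energy in electronic energy between the separate, relaxed molecules of the two sides at ωB97M-V/def2-TZVP//B3LYP-D3(BJ)/def2-SVP in the gas phase on the sulfur at less substituted carbon path, -34.8 kcal/mol, is lower than that on the sulfur at more substituted carbon path, -33.2 kcal/mol.

Go back now to the transition states, one pair of bonds at a time. On the C8 path, compare the breaking O2-H2 with the forming C5-H2: O2-H2 and C5-H2 are about equally far along at the transition state of the sulfur at more substituted carbon path. On the C5 path, put O2-H2 beside C8-H2: O2-H2 and C8-H2 are about equally far along at the transition state of the sulfur at less substituted carbon path. And where does the new sulfur bond stand on that path? At the transition state of the sulfur at less substituted carbon path, C8-H2 is less advanced than C5-S3, and at the transition state of the sulfur at less substituted carbon path, C5-S3 is further along than O2-H2.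

One more comparison of the two barriers remains: the barrier in electronic energy above the separated molecules at B3LYP-D3(BJ)/def2-SVP in the gas phase on the sulfur at less substituted carbon path, 6.4 kcal/mol, is higher than that on the sulfur at more substituted carbon path, 4.6 kcal/mol.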